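In `C[C:1](CC#N)=[CH2:5].Fc1cc(F)cc([C:9](=[O:4])[O:3][OH:10])c1>>C[C@:1]1(CC#N)[CH2:5][O:10]1.Fc1cc(F)cc([C:9]([OH:4])=[O:3])c1` the bonds that have to be made are C5-O10, C1-O10 and H10-O4, and the bonds that have to be broken are O10-H10 and O10-O3.

What do these changes do to the drawn structures? O10 ends up joined to both C1 and C5, and H10 ends up on O4. C5-C1 drops to a single bond. O3-C9 rises to a double bond, and C9-O4 drops to a single bond. The first product holds a three-membered ring, and C1 still bears the methyl group and the cyanomethyl group. The ring with its two fluorine atoms is drawn alike on both sides.

As drawn, from left to right, this step is an epoxidation of an alkene by a peracid (the Prilezhaev reaction).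

Where do the structures of the path come from? The saddle point and the minima on both sides were optimised at B3LYP-D3(BJ)/def2-SVP. The levels ωB97X-D/def2-SVP and ωB97X-D/6-311+G(d,p) are single points on those geometries. Two questions are open for this saddle point. What does each change of level do to the barrier, and how high is the barrier at each of the three levels?

Here the level is B3LYP-D3(BJ)/def2-SVP in the gas phase, energies are told in electronic energy and a barrier is measured from the separated molecules, save where something else is named.

Take the shifts to begin with, and among them the level with the same basis set as the optimisation. With B3LYP-D3(BJ)/def2-SVP as the reference, ωB97X-D/def2-SVP//B3LYP-D3(BJ)/def2-SVP gives a barrier, counted from the separated molecules, that is 9.5 kcal/mol higher, in electronic energy in the gas phase.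

Now the level with the other basis set. With B3LYP-D3(BJ)/def2-SVP as the reference, ωB97X-D/6-311+G(d,p)//B3LYP-D3(BJ)/def2-SVP gives a barrier, counted from the separated molecules, that is 8.1 kcal/mol higher, in electronic energy in the gas phase.

How high, then, is the barrier itself? The order of levels stays as it was, beginning from the level of the optimisation. The step has a barrier that comes to 11.1 kcal/mol in electronic energy above the separated molecules at B3LYP-D3(BJ)/def2-SVP in the gas phase. The first of the single-point levels gives the step a barrier that comes to 20.6 kcal/mol in electronic energy above the separated molecules at ωB97X-D/def2-SVP//B3LYP-D3(BJ)/def2-SVP in the gas phase. The second gives it a barrier that comes to 19.2 kcal/mol in electronic energy above the separated molecules at ωB97X-D/6-311+G(d,p)//B3LYP-D3(BJ)/def2-SVP in the gas phase.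

What remains is the energy between the two sides of the reaction, again in the same order of levels. The calculation opens with a reaction energy that comes to -50.7 kcal/mol in electronic energy between the separate, relaxed molecules of the two sides at B3LYP-D3(BJ)/def2-SVP in the gas phase. Next stands a reaction energy that comes to -56.5 kcal/mol in electronic energy between the separate, relaxed molecules of the two sides at ωB97X-D/def2-SVP//B3LYP-D3(BJ)/def2-SVP in the gas phase. The list closes with a reaction energy that comes to -54.9 kcal/mol in electronic energy between the separate, relaxed molecules of the two sides at ωB97X-D/6-311+G(d,p)//B3LYP-D3(BJ)/def2-SVP in the gas phase.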